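`COc1ccc([C:8](=[O:9])[CH2:5][SiH3:4])cc1`

A: On C8 sit the carbonyl oxygen O9 and a para-methoxyphenyl ring; next to it stands C5, a methylene carbon that carries the silyl group with Si4. The step as drawn is `COc1ccc([C:8](=[O:9])[CH2:5][SiH3:4])cc1>>COc1ccc([C:8]([O:9][SiH3:4])=[CH2:5])cc1`.

B: Which bonds change, going by the drawing?

A: Si4-O9 forms and Si4-C5 breaks. C5-C8 rises to a double bond and C8-O9 drops to a single bond. As drawn, from left to right, this step is a 1,3-shift of a silyl group from carbon to oxygen.

B: What would one expect from the structures alone?

A: The forecaster pictured one concerted event with a single transition state and no intermediate. It reasoned that silicon would tolerate an expanded coordination well. The oxygen lone pair should attack silicon, and the silicon-carbon bond should then let go. The forecaster concluded that Si4-O9 would change before Si4-C5.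

B: And the height and the position?

A: The forecaster thought that the para-methoxyphenyl group would make O9 a better nucleophile and lower the barrier somewhat. It argued that the small silyl group would also keep the barrier down, but that the cyclic arrangement of Si4, C5, C8 and O9 would push it up. It expected a transition state midway along the path.

B: Now the calculation. On what terms do we read it?

A: Here the level is B3LYP-D3(BJ)/def2-SVP in the gas phase, energies are told in electronic energy and a barrier is measured from the minimum at the reactant end of the path, save where something else is named. Also, by bond order is meant the Wiberg bond order in the IAO basis, by charge the IAO charge.

B: What do Si4, O9 and C5 look like partway along?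

A: Once 24% of the stretch of the path in which the bonds change lies behind, the electronic energy at B3LYP-D3(BJ)/def2-SVP in the gas phase has come to 13.6 kcal/mol above the minimum at the reactant end of the path; Si4-O9 measures 2.27 Å (bond order 0.14), Si4-C5 measures 1.96 Å (0.83).

B: Where does the transition state lie?

A: The transition state is reached at 63% of the stretch of the path in which the bonds change. At that point the atoms to read are again Si4, O9 and C5: once 63% of the stretch of the path in which the bonds change lies behind, the electronic energy at B3LYP-D3(BJ)/def2-SVP in the gas phase has come to 29.6 kcal/mol above the minimum at the reactant end of the path; Si4-O9 measures 1.91 Å (bond order 0.47), Si4-C5 measures 2.24 Å (0.43).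

B: How high is that?

A: The calculation gives a barrier of 25.6 kcal/mol above the minimum at the reactant end of the path, in electronic energy at ωB97M-V/def2-TZVP//B3LYP-D3(BJ)/def2-SVP in the gas phase. For the path itself it has a barrier of 29.6 kcal/mol above the minimum at the reactant end of the path, in electronic energy at B3LYP-D3(BJ)/def2-SVP in the gas phase. The blind forecast of 27.0 kcal/mol for the barrier in electronic energy above the minimum at the reactant end of the path at B3LYP-D3(BJ)/def2-SVP in the gas phase was 2.6 kcal/mol too low.

B: Do Si4-O9 and Si4-C5 change together or one after the other?

A: Si4-O9 reaches half of its change at 58% of the stretch of the path in which the bonds change, and Si4-C5 reaches half of its change at 61% of that stretch. The blind forecast that Si4-O9 would change before Si4-C5 along the path stays open: the calculation does not settle it.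

B: And the character of the transition state and of the path?

A: As for the position of the transition state, the blind forecast that the transition state would be central holds: early or late is judged here by the bond orders: on average the two forming and breaking bonds have come 55% of their way at the transition state (early under 40%, late over 60%), which makes it central; the place on the way, in per cent of the stretch, is a second measure. The blind forecast that the path would run in one stage holds: the path has a single stage.

B: And onward?

A: The path goes on beyond the point at 63% of the stretch of the path in which the bonds change: the energy there is still 32.7 kcal/mol above the minimum at the product end of the path. The step as a whole comes to a reaction energy of -3.1 kcal/mol between the minima at the two ends of the path, in electronic energy at B3LYP-D3(BJ)/def2-SVP in the gas phase.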